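The bonds to be made and broken are named by their atom labels in the reaction as drawn: `C[C:8]1([N+:3](=[O:6])[O-:5])CCCCC[CH2:4]1>>C[C:8]1=[CH:4]CCCCC1.[N:3](=[O:6])[OH:5]`. The step drawn here, read from left to right, is a five-centre loss of nitrous acid from a nitroalkane. One bond is new on the product side, H4-O5, and two bonds are gone, H4-C4 and C8-N3. The reactant side holds a single molecule, a cycloheptane that carries a methyl group and a nitro group on the same ring carbon, C8. That carbon bears no hydrogen. C4 is a ring methylene joined to C8, and H4 is one of its two hydrogens. The nitro group is drawn with formal charges, plus on N3 and minus on O5, and with O6 doubly bonded to N3. The product side holds two separate molecules. One is a methylcycloheptene, in which C4-C8 rises to a double bond. This alkene is trisubstituted: C8 bears the methyl group and C4 bears one hydrogen. The other molecule is nitrous acid, drawn with no formal charges: O5 bears the former H4 and is singly bonded to N3, and O6 is the doubly bonded oxygen. C4, C8, N3, O5 and H4 are the five atoms at which the drawn bonds form or break. Geometries, harmonic frequencies and energies are all computed at B3LYP-D3(BJ)/def2-SVP in the gas phase; the two reaction energies told here are taken between the separate, relaxed molecules of the two sides, as the product side's energy less the reactant side's; throughout this class one molecule becomes two. In electronic energy the reaction energy is 25.0 kcal/mol, with zero-point energy 20.8 kcal/mol: this step's correction comes to -4.2 kcal/mol. Splitting one molecule into two turns some vibrations into free motion; each vibration holds zero-point energy even at absolute zero, and the product side carries less of that energy: the shortfall is the correction. Taking every class together, over 8,900 computed steps in which one molecule becomes two, none larger than 27 non-hydrogen atoms, the median of the corrections is -3.7 kcal/mol and four in five fall between -5.0 kcal/mol and -2.4 kcal/mol; a step of an unknown class can go by the rule by the count of molecules: take 3.7 kcal/mol off its electronic reaction energy, with a margin of 1.3 kcal/mol. In this class by itself 94 steps are counted: a median correction of -4.4 kcal/mol, with four in five from -4.7 kcal/mol to -3.8 kcal/mol; this step's own correction lies inside that range. The class's own rule puts the reaction energy with zero-point energy of a further step of the class at its electronic reaction energy less 4.4 kcal/mol, margin 0.6 kcal/mol (how far that range reaches from its median: at least four in five of the counted steps stay within that margin); what the margin covers is the correction's spread, not the error of a reaction energy. Worked on this step, the rule by the count of molecules gives 21.3 kcal/mol; the calculation has 20.8 kcal/mol; the two lie 0.5 kcal/mol apart, inside the count's margin of 1.3 kcal/mol. The class's rule yields 25.0 kcal/mol less 4.4 kcal/mol, that is 20.6 kcal/mol, and leaves 0.2 kcal/mol to the computed 20.8 kcal/mol: inside the class's margin of 0.6 kcal/mol; of the two the class's rule lands nearer.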